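How far along its path does the saddle point of this step lie, and where does it stand among the others of its class: `C[C:10](=[O:1])[C:2](C(F)F)=[C:7]=[O:9].C[C:3]#[C:6]C>>C[c:10]1[o:1][c:3](C)[c:6](C)[c:7](=[O:9])[c:2]1C(F)F`?

Start with the bonds that have to be made and broken. Two bonds form, O1-C3 and C7-C6, and each joins one end of the alkyne to one end of a four-atom chain in the oxoketene. As drawn, from left to right, this step is a [4+2] cycloaddition of an alpha-oxoketene with an alkyne to a 4H-pyran-4-one.

Now take the molecules one at a time. The oxoketene `C[C:10](=[O:1])[C:2](C(F)F)=[C:7]=[O:9]` holds that chain: O1, C10, C2, C7. O1 is the carbonyl oxygen on C10, and C10 also carries a methyl group. C2 stands between C10 and C7 and carries the difluoromethyl group. C7 is the central carbon of the ketene unit, and O9 is its oxygen. The alkyne `C[C:3]#[C:6]C` brings C3 and C6, joined by a triple bond, and each of these two carbons carries one methyl group. The two ends of the alkyne are alike as drawn, and the labels tell them apart: C3 is the carbon that meets O1, and C6 is the carbon that meets C7.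

Next, walk along the chain. O1-C10 is a double bond in the oxoketene and drops to a single bond in the product. C10-C2 is a single bond there and rises to a double bond. C2-C7 is the carbon-carbon double bond of the ketene unit and drops to a single bond. C3-C6 starts as a triple bond and ends as a double bond of the ring. C7-O9 is drawn double on both sides of the arrow. No bond breaks outright: each of these five bonds stays in place between its two atoms.

The product `C[c:10]1[o:1][c:3](C)[c:6](C)[c:7](=[O:9])[c:2]1C(F)F` has a ring of six atoms, and we can go round it in order: O1, C3, C6, C7, C2, C10. O1 is the ring oxygen, bonded to C3 and C10. C3, C6 and C10 each bear a methyl group, and C2 bears the difluoromethyl group. C7 stands between C6 and C2 and bears O9 as the carbonyl oxygen of the ring.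

A bond's progress is the share made of its change in Wiberg bond order from end to end of the path; the energies, electronic, in the gas phase, at B3LYP-D3(BJ)/def2-SVP, count from the complex of the two partners. 18.4 kcal/mol is the barrier, -57.5 kcal/mol the reaction energy. At the saddle point O1-C3 measures 2.44 Å (bond order 0.08) and C7-C6 measures 1.85 Å (bond order 0.48). At the saddle point the two forming bonds have come 27% of their way on the mean; its class, 286 steps computed alike, has a median of 24%, with eight of ten from 15% to 27%: this step lies at the upper edge of that span, within a point of its end. Of these steps the half with a reaction energy of -58.4 kcal/mol or under has its saddle points at a median of 23%, the other half at 25%: in this class the bonds have come less far at the saddle points of the more downhill steps; this step is of the less downhill half. Its class beside two others computed alike, in the order of their median reaction energies; each gives that median and the median of how far the bonds have come at the saddle points: this step's class, 286 steps: -58.4 kcal/mol, 24%; a Claisen-type [3,3]-sigmatropic rearrangement of an allyl vinyl or allyl aryl ether, sulfide or amine, 2,132 steps: -16.3 kcal/mol, 44%; a loss of dinitrogen from a 2,5-disubstituted tetrazole to a nitrile imine, 278 steps: +19.6 kcal/mol, 68%. Over the steps of this step's class the bond in O1-C3's place is the further along at the saddle point in 0 of every 100, the one in C7-C6's place in 66; in 34 the two are level or no call can be made; in this step C7-C6 is the further along. On a next step of this step's class allow for 9 points to either side of the class's median: eight of ten or more of its steps lie within that; less far the more downhill that next step is.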